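On the left of `C[N-:8][N+:4]#[C:5]c1ccc(F)cc1.C=[C:3]=[CH2:1]>>C=[C:3]1[C:5](c2ccc(F)cc2)=[N:4][N:8](C)[CH2:1]1`, a methyl group sits on N8 and a fluorophenyl ring sits on C5, with the fluorine para to C5. As drawn, from left to right, this step is a 1,3-dipolar cycloaddition of a nitrile imine to an alkene. In the nitrile imine `C[N-:8][N+:4]#[C:5]c1ccc(F)cc1`, the reacting atoms stand in a row, N8, N4 and C5: N8 carries the formal negative charge, N4 carries the formal positive charge, and N4 is triply bonded to C5. The partner `C=[C:3]=[CH2:1]` is allene, three carbons in a row joined by two double bonds; C3 is the central carbon, with no hydrogen on it, and C1 is one of the two methylene ends. The product `C=[C:3]1[CH2:1][N:8](C)[N:4]=[C:5]1c1ccc(F)cc1` is one neutral molecule with a five-membered ring made of C1, C3, C5, N4 and N8. Two bonds form: C5-C3 joins the carbon bearing the fluorophenyl ring to the central allene carbon, and N8-C1 joins the nitrogen bearing the methyl group to the methylene end. C3-C1 drops to a single bond. C5-N4, triple on the left, is a double bond on the right, and the formal charges on N8 and N4 are gone. C3 carries the other methylene of the allene as a double-bonded group outside the ring. Reaction energies are differences between the separate, relaxed molecules of the two sides; one set of geometries, optimised at B3LYP-D3(BJ)/def2-SVP, serves both levels; the energies are electronic, in the gas phase. The reaction energy of this step is -79.3 kcal/mol at B3LYP-D3(BJ)/def2-SVP, -71.9 kcal/mol at B3LYP-D3(BJ)/def2-TZVP: a shift of +7.4 kcal/mol. Within the class, over 323 counted steps, the median shift is +6.8 kcal/mol, with eight of ten between +5.8 kcal/mol and +9.1 kcal/mol; this step is among those counted and lies inside that span. For a further step of this class, its reaction energy at B3LYP-D3(BJ)/def2-SVP plus 6.8 kcal/mol stands for the one at B3LYP-D3(BJ)/def2-TZVP; the margin is 2.3 kcal/mol, as far as that span reaches from the median; such a margin covers the move from one level to the other and says nothing of the error left at the second. Worked on this step, -79.3 kcal/mol plus 6.8 kcal/mol makes -72.5 kcal/mol, against -71.9 kcal/mol at B3LYP-D3(BJ)/def2-TZVP; the difference, 0.6 kcal/mol, is inside the margin.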